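The step is drawn as `[Rh+2:4]<-1<-2<-3<-4(<-[n:3]5nc(N6[C@@H](C)CC[C@H]6C)ccc5-c5oc6ccccc6[cH:6]5)(<-[cH]5[cH-]1[cH]4[cH]2[cH]35)[O:2]C(=[O:5])C(C)(C)C>>[Rh+2:4]<-1<-2<-3<-45(<-[O:2]=C([OH:5])C(C)(C)C)(<-[n:3]6c(-c7oc8c(cccc8)[c:6]57)ccc(n6)N5[C@@H](C)CC[C@H]5C)<-[cH]5[cH]4[cH]1[cH]3[cH-]52`. At one end a dimethylpyrrolidine sits through its nitrogen on a pyridazine ring. Across that ring, on the carbon beside N3, stands a benzofuran, joined through the carbon next to its ring oxygen, and the neighbouring furan carbon, C6, carries H6. From N3 the walk reaches Rh4, which leads on through O2 to a carboxylate carbon bearing O5 and a tert-butyl group. The ligands on Rh4 at the start include cyclopentadienyl and pivalate. At the start C6 is within reach of Rh4, a contact that is not drawn. By the drawing, Rh4-C6 and H6-O5 form, and C6-H6 breaks. The step is a carbon-hydrogen cleavage at rhodium in which a bound carboxylate takes the hydrogen. Opening the carboxylate chelate comes before this step and is not in the barrier. The neural network potential OrbMol v2 provided the energies and coordinates. The system is a cation with one charge, computed without a counterion.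

Given the kind of step, the drawing and a short note on the start, and no number, the forecaster took the metal for a cationic, electron-poor centre and judged that C6, already leaning onto Rh4, had paid much of the cost of approach. The electron-rich third position of the benzofuran seemed to ease matters further. The pivalate struck the forecaster as a strong internal base, with O5 lying near H6, while the bare cyclopentadienyl ring kept the metal electrophilic and the saddle point compact. The forming five-membered metallacycle looked favourable, although the biaryl had to flatten and twist to reach it, and the forecaster settled on a modest barrier. The product traded a carboxylate and a weak contact for a strong metal-aryl bond and a neutral acid, and the loss of the basic carboxylate limited the gain to a slight exothermicity. At the transition state the forecaster pictured the metal-carbon bond as almost formed and the carbon-hydrogen bond as well stretched, with the proton roughly midway to O5.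

OrbMol v2 aims to copy ωB97M-V/def2-TZVPD, and a small network trained at this level on like steps corrected its electronic energies. Zero-point energy is left out of the electronic energies, and a hydrogen moves in this step. Counting starts at the starting form, in gas-phase electronic energy. The computation shows a barrier of 7.7 kcal/mol. The barrier belongs to one starting conformer. The guess of 9.0 kcal/mol for the barrier ended up 1.3 kcal/mol too high. The end lies 8.2 kcal/mol below the start, and the profile also holds a barrier of 15.9 kcal/mol for the way back. For the end minus the start the guess was -4.0 kcal/mol, 4.2 kcal/mol too high. Rh4-C6 is 2.39 Å in the first minimum, 2.15 Å at the transition state and 2.02 Å in the second minimum. On Rh4-C6 at the saddle point the forecaster offered 2.17 Å, which is 0.02 Å too long. C6-H6 is 1.08 Å in the first minimum and 1.27 Å at the transition state. The guess for C6-H6 at the saddle point, 1.37 Å, came out 0.10 Å too long. H6-O5 is 1.36 Å at the transition state and 0.98 Å in the second minimum. The angle C6-H6-O5 measures 172° at the saddle. Rh4-O2 goes from 2.03 Å through 2.07 Å in the transition structure to 2.13 Å. Rh4-N3 is 2.07 Å in the first minimum, 2.08 Å at the saddle point and 2.09 Å in the second minimum. The angle N3-Rh4-C6 is 79° in the transition structure and 78° in the second minimum. At the saddle point the angle O2-Rh4-C6 comes to 97°. Only this one step of the cycle was computed.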